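In `[CH2-:4][N+:5]#[C:6]C` the carbon C6 carries a methyl group and is bonded to N5, the nitrogen with the formal positive charge. N5 is bonded in turn to C4, a methylene end with the formal negative charge. In `C/[CH:3]=[CH:2]/CCC` the alkene carbon C2 carries a propyl group and C3 carries a methyl group. The reaction as drawn is `C[C:6]#[N+:5][CH2-:4].CCC/[CH:2]=[CH:3]/C>>CCC[C@@H:2]1[CH2:4][N:5]=[C:6](C)[C@H:3]1C`. As drawn, from left to right, this step is a 1,3-dipolar cycloaddition of a nitrile ylide to an alkene. Two bonds form, C6-C3 and C4-C2, while C3-C2 drops to a single bond and C6-N5 drops from a triple to a double bond. The product has a five-membered ring.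

How high is the saddle point of this step, and what happens to the number as the kind of energy changes? What follows is electronic energy at ωB97M-V/def2-TZVP on geometries from B3LYP-D3(BJ)/def2-SVP in the gas phase, with each barrier counted from the separated molecules, wherever nothing else is named. On this basis the calculation gives an 8.9 kcal/mol barrier at ωB97M-V/def2-TZVP//B3LYP-D3(BJ)/def2-SVP in the gas phase, in electronic energy, above the separated molecules. What does the vibrational zero-point term do to that value? With this term included, the step has a 9.8 kcal/mol barrier at ωB97M-V/def2-TZVP//B3LYP-D3(BJ)/def2-SVP in the gas phase, in electronic energy with zero-point energy, above the separated molecules. Going from electronic energy to electronic energy with zero-point energy at B3LYP-D3(BJ)/def2-SVP in the gas phase moves the barrier, counted from the separated molecules, by 0.9 kcal/mol: the two values count as about the same.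

The enthalpy of activation is the enthalpy of the transition state minus that of the reactants, with zero-point and thermal terms included in each. For this saddle point the calculation finds a 9.4 kcal/mol barrier at ωB97M-V/def2-TZVP//B3LYP-D3(BJ)/def2-SVP in the gas phase, in enthalpy, above the separated molecules. Going from electronic energy to enthalpy at B3LYP-D3(BJ)/def2-SVP in the gas phase moves the barrier, counted from the separated molecules, by 0.5 kcal/mol: the two values count as about the same.

Which way does the step go on the free-energy scale? The next entry is a 21.7 kcal/mol barrier at ωB97M-V/def2-TZVP//B3LYP-D3(BJ)/def2-SVP in the gas phase, in free energy (harmonic, 1 atm), above the separated molecules. Going from electronic energy to free energy (harmonic, 1 atm) at B3LYP-D3(BJ)/def2-SVP in the gas phase raises the barrier, counted from the separated molecules, by 12.8 kcal/mol. The treatment of the low modes is the next choice, and it yields a 22.4 kcal/mol barrier at ωB97M-V/def2-TZVP//B3LYP-D3(BJ)/def2-SVP in the gas phase, in free energy (low modes after Grimme, 1 atm), above the separated molecules. Going from electronic energy to free energy (low modes after Grimme, 1 atm) at B3LYP-D3(BJ)/def2-SVP in the gas phase raises the barrier, counted from the separated molecules, by 13.5 kcal/mol.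

What remains is the standard state. The harmonic treatment now comes to a 19.8 kcal/mol barrier at ωB97M-V/def2-TZVP//B3LYP-D3(BJ)/def2-SVP in the gas phase, in free energy (harmonic, 1 M), above the separated molecules. The Grimme treatment comes to a 20.5 kcal/mol barrier at ωB97M-V/def2-TZVP//B3LYP-D3(BJ)/def2-SVP in the gas phase, in free energy (low modes after Grimme, 1 M), above the separated molecules.

Where does the step lead? The step has a -73.4 kcal/mol reaction energy at ωB97M-V/def2-TZVP//B3LYP-D3(BJ)/def2-SVP in the gas phase, in electronic energy, between the minima at the two ends of the path. It also has a -65.3 kcal/mol reaction energy at B3LYP-D3(BJ)/def2-SVP in the gas phase, in electronic energy, between the minima at the two ends of the path.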